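Student: How high is the barrier when this ketene meets this aldehyde, and how far does that number shift from one surrounding to another?

Tutor: Let us begin with the drawing, `CO[CH:3]=[C:2]=O.CC(C)(C)OC[CH:4]=[O:6]>>CO[C@@H:3]1[C:2](=O)[O:6][C@H:4]1COC(C)(C)C`. On the ketene side, C3 carries a methoxy group and one hydrogen and has a double bond to C2. C2 has a second double bond, to its outer oxygen, and carries no hydrogen. On the aldehyde side, C4 carries one hydrogen and a tert-butoxymethyl group and has a double bond to O6. The methoxy group therefore sits right next to C2, on its neighbour C3, and the ether oxygen of the other partner stands one carbon away from C4.

Now follow the atoms across the arrow. The product, `CO[C@@H:3]1[C:2](=O)[O:6][C@H:4]1COC(C)(C)C`, is a four-membered lactone. Walking round it from the carbonyl carbon C2, you pass O6, then C4, then C3, and return to C2. Which new connections does that walk demand? C3 is now bonded to C4, so C3-C4 is a new bond. C2 is now bonded to O6, so C2-O6 is a new bond as well. That makes two bonds that form, and no bond as drawn breaks. Each partner instead gives up one double bond: C3-C2 drops to a single bond, and C4-O6 drops to a single bond. The outer oxygen on C2 keeps its double bond and becomes the lactone carbonyl. No hydrogen moves, and the methoxy and tert-butoxymethyl groups come through unchanged, now on neighbouring ring carbons, C3 and C4. Both of these carbons are drawn as stereocentres in the product.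

No structure was relaxed in a solvent: each number there rests on single points at the gas-phase geometries and is set against the gas phase; energies are electronic, at B3LYP-D3(BJ)/def2-SVP, the barrier counted from the complex of the two partners; 0.5 kcal/mol or less counts as about the same. For this step the calculation finds a barrier of 16.3 kcal/mol in the gas phase. For acetonitrile, the conductor-like model lowers the barrier by 2.4 kcal/mol; SMD lowers it by 3.4 kcal/mol. For toluene, the conductor-like model lowers the barrier by 1.3 kcal/mol; SMD lowers it by 1.8 kcal/mol. Of the two solvents in the conductor-like model, acetonitrile gives the lower barrier, by 1.1 kcal/mol. Charges are IAO charges. The labelled atoms are C2 and C3 of the ketene and C4 and O6 of the aldehyde; at them C3-C4 and C2-O6 are the new bonds, and C3-C2 and C4-O6 each drop to a single bond. Signs aside, the labelled atoms bear 0.16 e less charge at the transition state than at the reactant end of the path. Of every 100 steps computed alike whose labelled atoms bear over 0.10 e less charge, signs aside, at the transition state, acetonitrile in the conductor-like model lowers the barrier in 31, leaves it about the same in 35 and raises it in 34: this step is one of the 31 with the lower barrier; in SMD acetonitrile lowers this step's barrier.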